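Student: In `C[C:2](C)(/[N:1]=[CH:7]/O)[NH2:6]>>C[C:2](C)=[N:1][CH:7](O)[NH2:6]`, which bonds have to change, and what can be said about the barrier of this step?

Tutor: The bond to make is C7-N6 and the bond to break is C2-N6. In this step, as in every member of its class, a carbon-nitrogen bond forms, a carbon-nitrogen bond breaks, a carbon-nitrogen single bond becomes a double bond and a carbon-nitrogen double bond becomes a single bond; the members are steps that start from one molecule, all from a public data set and recomputed here. The sorting looks at the changing bonds and at which of them share an atom, at nothing beyond in the molecule; the members hold up to 10 non-hydrogen atoms.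

Start with the reactant. C2 is a saturated carbon with four neighbours: two methyl groups, the amino nitrogen N6 and the nitrogen N1. N6 carries two hydrogens. N1 carries no hydrogen; it is joined to C2 by a single bond and to C7 by a double bond. C7 carries a hydroxyl group and one hydrogen. The molecule is an open chain, and N6 and C7 stand three bonds apart along the path N6, C2, N1, C7. At the saddle point the reacting atoms N1, C2, N6 and C7 form a ring of four atoms. N6 passes from C2 to C7. C7-N1 drops to a single bond and C2-N1 rises to a double bond. The product, `C[C:2](C)=[N:1][CH:7]([NH2:6])O`, has the new C7-N6 bond: C7 now bears N6, the hydroxyl group, its hydrogen and N1, and C2 now bears only N1 beside its two methyl groups.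

Geometries from B3LYP-D3(BJ)/def2-SVP; on them electronic energies in the gas phase, barriers from the minimum at the reactant end of the path. The barrier of this step: 57.9 kcal/mol at B3LYP-D3(BJ)/def2-SVP; 56.6 kcal/mol at ωB97M-V/def2-TZVP; the move, -1.3 kcal/mol. The 116 steps of its class computed alike show -1.3 kcal/mol in the median for that change, eight of ten between -3.4 kcal/mol and +0.4 kcal/mol: this step lies inside that span. The class's median move, -1.3 kcal/mol, is smaller than the allowance, so it is the allowance that counts; the barrier at ωB97M-V/def2-TZVP of a next step computed alike is estimated by its barrier at B3LYP-D3(BJ)/def2-SVP with the class's median added, give or take 2.1 kcal/mol: it held in eight of ten or more of these steps. Taken as it is, this step's barrier at B3LYP-D3(BJ)/def2-SVP misses the one at ωB97M-V/def2-TZVP by 1.3 kcal/mol; adding the median gives 56.6 kcal/mol and leaves 0.0 kcal/mol: within the allowance. This step is one of the 116 steps counted.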